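What does it cost to open this four-membered ring, and where on the path does that cost come to a head? The step, for my later self: `COC[C@H:5]1[CH2:9][CH:3]=[N:2]1>>COC/[CH:5]=[N:2]\[CH:3]=[CH2:9]`. The step drawn here, read from left to right, is a four-electron ring opening of a 1-azetine.

Reading the drawing: the ring holds C5, C9, C3 and N2. C5 carries the methoxymethyl group and a drawn stereocentre, and that stereocentre is gone in the product. C9 is a ring methylene, and C3 is joined to N2 by the only double bond in the ring. Bookkeeping: C9-C5 breaks. C9-C3 rises to a double bond. N2-C5 rises to a double bond. C3-N2 drops to a single bond. No new connection between atoms appears, and the ring becomes an open chain of four heavy atoms.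

Open questions. How long is the breaking bond at the saddle point? How far have the other three bonds moved by then? Does either end of the breaking bond pick up charge? And how high is the climb?

Length: the optimised structures have C9-C5 at 1.56 Å at the reactant end of the path and C9-C5 at 2.14 Å at the transition state.

Note on definitions: by bond order is meant the Wiberg bond order in the IAO basis, by charge the IAO charge, at B3LYP-D3(BJ)/def2-SVP. For the breaking bond, the calculation has C9-C5 with a bond order of 0.56 at the transition state, and C9-C5 has covered 46% of the way to its product bond order. The remaining three bonds stand at C9-C3 with a bond order of 1.35, N2-C5 with a bond order of 1.33 and C3-N2 with a bond order of 1.58.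

Where does that place the saddle point along the path? The transition state is central. Is there any intermediate stage to worry about? The path runs in one stage.

Charge at the two ends of the breaking bond: the starting ring has -0.29 e on C9 at the reactant end of the path and 0.00 e on C5. The same two atoms then carry -0.35 e on C9 at the transition state and 0.03 e on C5.

Now the energy, with the convention for these notes: unless something else is named, an energy here is an electronic energy at ωB97M-V/def2-TZVP on geometries from B3LYP-D3(BJ)/def2-SVP in the gas phase, and a barrier is counted from the minimum at the reactant end of the path. For the height of the climb, across the methods used, the barrier in electronic energy above the minimum at the reactant end of the path in the gas phase, always with the saddle point and the minima on both sides as optimised at B3LYP-D3(BJ)/def2-SVP, comes to 34.4 kcal/mol at B3LYP-D3(BJ)/def2-SVP, 34.8 kcal/mol at B3LYP/6-31G(d), 34.3 kcal/mol at B3LYP-D3(BJ)/6-31G(d), 38.4 kcal/mol at M06-2X/6-31G(d) and 37.2 kcal/mol at ωB97M-V/def2-TZVP.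

Does a surrounding medium change this? Taking acetonitrile as the test, going from the gas phase to the SMD (solvation model based on density) continuum model of acetonitrile at B3LYP-D3(BJ)/def2-SVP, in electronic energy, raises the barrier, counted from the reactant at its lowest located minimum, by 1.6 kcal/mol.

And where does the step end? The open chain lies at a reaction energy of -1.6 kcal/mol in electronic energy between the minima at the two ends of the path at ωB97M-V/def2-TZVP//B3LYP-D3(BJ)/def2-SVP in the gas phase.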